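Two bonds have to form and two have to break in `COC[S:4]C.Fc1ccc([C:8](=[O:5])[O:7][OH:6])cc1>>COC[S@@:4](C)=[O:6].Fc1ccc([C:8]([OH:5])=[O:7])cc1`: S4-O6 and H6-O5 form, O6-H6 and O6-O7 break. The step drawn here, read from left to right, is an oxidation of a sulfide or thiophene at sulfur by a peracid.

The sulfide is a small open-chain molecule. Its sulfur, S4, carries two carbon substituents: a methyl group and a methoxymethyl group, whose methylene carbon stands between S4 and the ether oxygen. S4 bears neither oxygen nor hydrogen in this reactant. The peracid is built around C8. That carbon is attached to a six-membered benzene ring, is doubly bonded to O5 and is singly bonded to O7. O7 is bonded to O6, which makes O7 and O6 the two oxygens of the peroxide link, and O6 carries H6. O6 has just these two neighbours, O7 and H6, and O5 has C8 as its one neighbour. The fluorine stands on the ring carbon para to the carbon that bears C8. Neither the fluorine nor the ring has a bond on the list of changes, and the same is true of the methyl group and the methoxymethyl group on sulfur.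

In the products, S4 bears O6, drawn as a double bond, beside its two carbon substituents, and the sulfoxide is drawn with a defined configuration at sulfur. In the other product, O7-C8 rises to a double bond, C8-O5 drops to a single bond, and O5 bears the former H6, so that C8 now heads a carboxylic acid group on the fluorinated ring.

Gas phase, electronic energies, barriers from the separated molecules; the geometries come from B3LYP-D3(BJ)/def2-SVP. At B3LYP-D3(BJ)/def2-SVP this step's barrier is 4.3 kcal/mol, at ωB97M-V/def2-TZVP 16.0 kcal/mol: a move by +11.7 kcal/mol. The class's own record, 68 steps computed alike: a median move of +10.6 kcal/mol, eight of ten from +9.8 kcal/mol to +12.3 kcal/mol: this step lies inside that span. The barrier at B3LYP-D3(BJ)/def2-SVP with the class's median added came within 1.7 kcal/mol of the barrier at ωB97M-V/def2-TZVP in eight of ten or more of these steps: allow for as much on a next step of the class. This step's own sum, 14.9 kcal/mol, misses its barrier at ωB97M-V/def2-TZVP by 1.1 kcal/mol: within the allowance; taken as it is, the barrier at B3LYP-D3(BJ)/def2-SVP misses that at ωB97M-V/def2-TZVP by 11.7 kcal/mol; this step is one of the 68 steps counted.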